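I start with the bonds of `C[S:6][OH:5]` and `CC(=O)c1ccc([C:4]#[CH:9])cc1`. O5-H5 has to break. H5 has to land on one carbon of the triple bond, and S6 has to bond to the other carbon. That makes two bonds forming and one breaking, whichever way it goes. The methyl group on S6 and the acetyl group on the ring form and break nothing.

Now I look at the alkyne. C4 carries the ring, and the ring has the acetyl group at the para position. C9 carries a hydrogen of its own. The two carbons are different. Which carbon takes S6, and which takes H5? Both answers can be drawn, and I write down both.

One branch is `CC(=O)c1ccc([C:4]#[CH:9])cc1.C[S:6][OH:5]>>CC(=O)c1ccc([C:4](=[CH2:9])[S@@:6](C)=[O:5])cc1`. Here C9-H5 forms, C4-S6 forms and O5-H5 breaks. S6 ends on the carbon that holds the ring, and C9 becomes a methylene end. I call this the sulfur at more substituted carbon path.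

The other branch is `CC(=O)c1ccc([C:4]#[CH:9])cc1.C[S:6][OH:5]>>CC(=O)c1ccc(/[CH:4]=[CH:9]/[S@@:6](C)=[O:5])cc1`. Here C4-H5 forms, C9-S6 forms and O5-H5 breaks. S6 ends on the terminal carbon, and the ring-bearing carbon C4 now holds the former H5. This is the sulfur at less substituted carbon path. O5 stays on S6 in both drawn products, with the O5-S6 bond going from single to double, and a double bond joins C4 and C9 in both. Both branches begin from the same two molecules.

I need a measure for the bonds in motion. By bond order is meant the Wiberg bond order in the IAO basis, at B3LYP-D3(BJ)/def2-SVP. Now I fix my questions. How far has each new bond come at each transition state? How high is each barrier above the shared starting molecules? Which branch has the lower barrier? What sets the two transition states apart?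

I take the sulfur at more substituted carbon path. The atoms in play are H5, O5, S6, C4 and C9. Its optimised transition state has lengths of 1.45 Å for C9-H5 and 2.40 Å for C4-S6 and 1.16 Å for O5-H5 at the transition state of the sulfur at more substituted carbon path. I read the two new bonds next. C9-H5 has covered 38% of the way to its product bond order, and C4-S6 has covered 42% of the way to its product bond order. H5 is moving from O5 to C9. How do the bond it leaves and the bond it makes stand against each other? O5-H5 and C9-H5 are about equally far along at the transition state of the sulfur at more substituted carbon path.

I turn to the sulfur at less substituted carbon path and ask the same things. The roles of C4 and C9 are now swapped. Its transition state has lengths of 1.49 Å for C4-H5 and 2.33 Å for C9-S6 and 1.14 Å for O5-H5 at the transition state of the sulfur at less substituted carbon path. Again I read the two new bonds. C4-H5 has covered 34% of the way to its product bond order, and C9-S6 has covered 47% of the way to its product bond order. H5 is moving from O5 to C4 on this branch. How do those two bonds stand? At the transition state of the sulfur at less substituted carbon path, O5-H5 and C4-H5 are about equally far along.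

Both saddle points are in hand. I move to the heights. Here the level is ωB97M-V/def2-TZVP//B3LYP-D3(BJ)/def2-SVP in the gas phase, energies are told in electronic energy and a barrier is measured from the separated molecules, save where something else is named. Setting the two branches side by side, from the sulfur at more substituted carbon path to the sulfur at less substituted carbon path the barrier in electronic energy above the separated molecules at ωB97M-V/def2-TZVP//B3LYP-D3(BJ)/def2-SVP in the gas phase goes up by 2.3 kcal/mol, from 12.4 kcal/mol to 14.7 kcal/mol. On these barriers, the sulfur at more substituted carbon path is favoured over the sulfur at less substituted carbon path, of the paths computed.

What sets the two transition states apart? I ask where each stands on its path. The transition state is early in both paths. Next I check the bond that breaks on both branches. The two paths are about the same in the O5-H5 distance and the share of its change in bond order that O5-H5 has made, all at the transition state. The two new bonds are different bonds on each branch, and their numbers are already written down above.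

Do the two drawn products differ in energy? The reaction energy in electronic energy between the separate, relaxed molecules of the two sides at ωB97M-V/def2-TZVP//B3LYP-D3(BJ)/def2-SVP in the gas phase on the sulfur at more substituted carbon path, -31.4 kcal/mol, and that on the sulfur at less substituted carbon path, -31.4 kcal/mol, are about the same.

One last pair of barriers remains. The barrier in electronic energy above the separated molecules at B3LYP-D3(BJ)/def2-SVP in the gas phase on the sulfur at more substituted carbon path, 6.2 kcal/mol, is lower than that on the sulfur at less substituted carbon path, 9.2 kcal/mol.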